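In `N#Cc1cccc(-[c:7]2[n:8][n:6][cH:3][n:4][n:11]2)c1.C[C:5]#[CH:9]>>C[C:5]1=[CH:9][C@@H:3]2[N:6]=[N:8][C@@:7]1(c1cccc(C#N)c1)[N:11]=[N:4]2`, the ring carbon C7 carries an aryl ring, and the ring carbon C3 carries a hydrogen atom. That aryl ring bears a cyano group meta to its bond to the heterocycle. The heterocycle is a six-membered ring of four nitrogen atoms and two carbon atoms. N8 and N11 flank C7, while N6 and N4 flank C3. In the alkyne, C5 bears the methyl group and C9 bears a hydrogen atom. As drawn, C7-C5 and C3-C9 form, and N11-N4 and N8-N6 each rise to a double bond.

The step drawn here, read from left to right, is a Diels-Alder reaction of an azine with an alkyne.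

The forecaster pictured the heterocycle as the electron-poor partner. The cyano-bearing aryl ring should make it poorer still. Propyne should give electrons into the empty orbital of the ring as a modest donor, and its methyl group should help a little. The forecaster judged an alkyne to be a stiffer, less polarizable partner than an alkene. That stiffness should keep the barrier from being low. The product would trade the stabilization of the heterocycle and the triple bond for two new carbon-carbon single bonds and a carbon-carbon double bond. The forecaster reasoned that this gain of bonds would make the step clearly downhill. Tension in the bicyclic frame and two weak nitrogen-nitrogen double bonds should temper that gain.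

How high, then, is the climb? Energies are given in electronic energy at ωB97M-V/def2-TZVP//B3LYP-D3(BJ)/def2-SVP in the gas phase and a barrier is counted from the separated molecules, unless something else is named. The calculation gives a 17.3 kcal/mol barrier above the separated molecules, in electronic energy at ωB97M-V/def2-TZVP//B3LYP-D3(BJ)/def2-SVP in the gas phase. The blind forecast of 22.0 kcal/mol for the barrier in electronic energy above the separated molecules at ωB97M-V/def2-TZVP//B3LYP-D3(BJ)/def2-SVP in the gas phase turned out 4.7 kcal/mol too high.

The same structures can be taken through other levels: the barrier in electronic energy above the separated molecules in the gas phase, always with the saddle point and the minima on both sides as optimised at B3LYP-D3(BJ)/def2-SVP, comes to 12.7 kcal/mol at B3LYP-D3(BJ)/def2-SVP, 10.9 kcal/mol at B3LYP-D3(BJ)/6-31G(d), 14.2 kcal/mol at M06-2X/6-31G(d), 17.4 kcal/mol at M06-2X/def2-TZVP and 17.3 kcal/mol at ωB97M-V/def2-TZVP. Each of these can be set against the level of the geometry itself. In electronic energy in the gas phase, the change from B3LYP-D3(BJ)/def2-SVP to B3LYP-D3(BJ)/6-31G(d)//B3LYP-D3(BJ)/def2-SVP lowers the barrier, counted from the separated molecules, by 1.8 kcal/mol. Staying with that comparison, in electronic energy in the gas phase, the change from B3LYP-D3(BJ)/def2-SVP to M06-2X/6-31G(d)//B3LYP-D3(BJ)/def2-SVP raises the barrier, counted from the separated molecules, by 1.5 kcal/mol. With the triple-zeta basis, in electronic energy in the gas phase, the change from B3LYP-D3(BJ)/def2-SVP to M06-2X/def2-TZVP//B3LYP-D3(BJ)/def2-SVP raises the barrier, counted from the separated molecules, by 4.7 kcal/mol.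

Continuum solvent comes last. For acetonitrile, at B3LYP-D3(BJ)/def2-SVP, in electronic energy, a conductor-like polarizable continuum model of acetonitrile in place of the gas phase moves the barrier, counted from the separated molecules, by 0.2 kcal/mol: the two values count as about the same. With the second acetonitrile model, at B3LYP-D3(BJ)/def2-SVP, in electronic energy, the SMD (solvation model based on density) continuum model of acetonitrile in place of the gas phase raises the barrier, counted from the separated molecules, by 1.8 kcal/mol. Turning to toluene, at B3LYP-D3(BJ)/def2-SVP, in electronic energy, a conductor-like polarizable continuum model of toluene in place of the gas phase moves the barrier, counted from the separated molecules, by 0.0 kcal/mol: the two values count as about the same. The second toluene model completes the set: at B3LYP-D3(BJ)/def2-SVP, in electronic energy, the SMD (solvation model based on density) continuum model of toluene in place of the gas phase raises the barrier, counted from the separated molecules, by 3.0 kcal/mol.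

The bicyclic product closes the step. The path ends with a reaction energy that comes to -29.0 kcal/mol between the minima at the two ends of the path, in electronic energy at B3LYP-D3(BJ)/def2-SVP in the gas phase. The step carries a reaction energy that comes to -31.8 kcal/mol between the minima at the two ends of the path, in electronic energy at ωB97M-V/def2-TZVP//B3LYP-D3(BJ)/def2-SVP in the gas phase. The two sides stand at a reaction energy that comes to -37.4 kcal/mol between the separate, relaxed molecules of the two sides, in electronic energy at ωB97M-V/def2-TZVP//B3LYP-D3(BJ)/def2-SVP in the gas phase. The blind forecast of -25.0 kcal/mol for the reaction energy in electronic energy between the separate, relaxed molecules of the two sides at ωB97M-V/def2-TZVP//B3LYP-D3(BJ)/def2-SVP in the gas phase turned out 12.4 kcal/mol too high.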